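What can be read off the drawing before any number is asked for? The reactant `C[C:3](=O)[C:9](C)(O)[C:6]#[CH:8]` has one quaternary carbon, C9, which bears a methyl group, a hydroxyl group, the acetyl carbon C3 and the alkyne carbon C6. C3 carries its own methyl group and the carbonyl oxygen. C8 is the terminal alkyne carbon and holds one hydrogen. The product `C[C:3](=O)[CH:8]=[C:6]=[C:9](C)O` keeps the methyl and hydroxyl groups on C9, but the acetyl group now sits on C8.

Which bonds must change? C9-C3 breaks. C3-C8 forms. C9-C6 rises to a double bond. The triple bond C8-C6 is drawn double in the product. No hydrogen changes its place. The four reacting atoms C3, C9, C6 and C8 form a ring of four at the transition state.

What would one expect from the structures alone? The forecaster reasoned that the acetyl carbon would have to hold partial bonds to two carbons that lie wide apart, and that the alkyne would have to bend to receive it. It reasoned that such a shift should be costly. The forecaster thought that the hydroxyl and methyl groups on C9 could feed the electron deficiency arising there, while the carbonyl group on C3 could take up electron density. The forecaster concluded that this polarisation should put the breaking bond further along than the forming one. It expected C9-C3 to be stretched beyond a normal single bond, and it expected C3-C8 to be still long and weakly formed.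

How long are the two bonds at the saddle point? The calculation gives 2.06 Å for C3-C8 and 2.10 Å for C9-C3 at the transition state. On the forming bond, the forecast of 2.15 Å for C3-C8 came out 0.09 Å too long, which counts as a hit. On the breaking bond, the forecast of 2.22 Å for C9-C3 came out 0.12 Å too long, which counts as a hit.

Lengths alone do not say how far a bond has changed, so bond orders are needed, and their meaning has to be fixed: bond orders are Wiberg bond orders in the IAO basis and charges are IAO charges, at B3LYP-D3(BJ)/def2-SVP on the data set's geometries. The calculation gives a bond order of 0.36 for C3-C8 at the transition state and a bond order of 0.33 for C9-C3. On how far each has come: C3-C8 stands at 37% of its change in bond order, and C9-C3 stands at 65% of its change in bond order. On which of the two is further along: the blind forecast that C9-C3 would be further along than C3-C8 at the transition state holds: at the transition state, C3-C8 is less advanced than C9-C3. What of the two carbon-carbon bonds of the alkyne unit? The calculation gives a bond order of 1.28 for C9-C6 at the transition state and a bond order of 2.21 for C8-C6. Where does the saddle point stand between the two sides? By the calculation, the two forming and breaking bonds have made 51% of their change in bond order on average, and the saddle point is central.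

Is there charge separation within the ring? The calculation puts a charge of 0.41 e on C3 at the transition state, a charge of 0.14 e on C9 and a charge of -0.28 e on C8.

Only now the energies, and a sceptic asks what kind they are: what follows is electronic energy at B3LYP-D3/TZVP in the gas phase wherever nothing else is named, with each barrier counted from the reactant as the data set optimised it on its own. The energies are the RGD1 data set's own, at B3LYP-D3/TZVP; the set assigned the saddle point to this reaction with a trained classifier and reports no path followed from it at a DFT level; bond orders and charges are ours, at B3LYP-D3(BJ)/def2-SVP on the data set's geometries.

How high is the climb? The calculation gives a barrier of 56.5 kcal/mol in electronic energy at B3LYP-D3/TZVP in the gas phase (above the reactant as the data set optimised it on its own). On this number, the blind forecast of 45.0 kcal/mol for the barrier in electronic energy at B3LYP-D3/TZVP in the gas phase (above the reactant as the data set optimised it on its own) came out 11.5 kcal/mol too low. How do the two sides compare? The calculation gives a reaction energy of -8.1 kcal/mol in electronic energy at B3LYP-D3/TZVP in the gas phase (between the molecules of the two sides, each as the data set optimised it on its own). For the way back the calculation gives a reverse barrier of 64.6 kcal/mol in electronic energy at B3LYP-D3/TZVP in the gas phase (above the product as the data set optimised it on its own).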